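Here is the step on your page: `COC(=O)[C@@]1(CO)C[C@@H:4]2[CH:5]=[N:9][C@@:8]1(C)[N:7]=[N:3]2>>COC(=O)[C@@]1(CO)C[CH:4]=[CH:5][N:9]=[C:8]1C.[N:3]#[N:7]`. The forecaster thought of dinitrogen leaving from the bridge of N7 and N3. The step drawn here, read from left to right, is a retro-Diels-Alder loss of dinitrogen from the bicyclic adduct of an azine and an alkene.

Read the drawing with me. What holds the skeleton together? C4 and C8 are the two bridgeheads, and three bridges join them. One bridge is N3 and N7, with a double bond between them. Another is C5 and N9, also joined by a double bond. The third runs through a methylene carbon and a quaternary carbon that bears the ester group and a hydroxymethyl group. C8 also carries a methyl group. Which bonds go? C8-N7 and N3-C4 break. N7-N3 rises to a triple bond, C5-N9 drops to a single bond, and C4-C5 and C8-N9 each rise to a double bond. One six-membered ring stays behind, beside a molecule of dinitrogen.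

What would you conclude from that alone? The forecaster reasoned that a new triple bond and new conjugation give the step a large driving force. The transition state should then lie early. Are the two breaking bonds equal? The forecaster judged them unequal. The lone pair on N9 should donate into the vacancy developing at C8 as C8-N7 lengthens. N3-C4 was thought to have no comparable help. C8-N7 should then stretch further than N3-C4 at the transition state. And the height of the barrier? The forecaster argued that two carbon-nitrogen single bonds must break before the gain in the diene appears. It expected the help from N9 to lower the barrier somewhat.

Now turn to the calculation. It locates a saddle point with a single imaginary frequency of 494i cm-1. Look at the bond to C8: the path starts from a C8-N7 distance of 1.52 Å at the reactant end of the path, and the optimised saddle point has a C8-N7 distance of 1.81 Å at the transition state. The forecast of 2.20 Å for C8-N7 came out 0.39 Å too long. Now the bond to C4, which starts from an N3-C4 distance of 1.51 Å at the reactant end of the path and arrives at an N3-C4 distance of 1.81 Å at the transition state. The forecast of 2.00 Å for N3-C4 came out 0.19 Å too long. C8-N7 at the transition state, 1.81 Å, and N3-C4, 1.81 Å, are about the same.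

Next, a word on terms: by bond order is meant the Wiberg bond order in the IAO basis, by charge the IAO charge, at B3LYP-D3(BJ)/def2-SVP. How far have the bonds come at the saddle point? You find a C8-N7 bond order of 0.58 at the transition state and an N3-C4 bond order of 0.59. Around the ring the computed structure has a C8-N9 bond order of 1.24, a C4-C5 bond order of 1.23 and a C5-N9 bond order of 1.59. The departing pair of nitrogens has an N7-N3 bond order of 2.32. The two breaking bonds have made 37% of their change in bond order on average. Along the path N3-C4 and C8-N7 change together, and along the path the bonds change in one stage. The blind forecast that the transition state would be early holds: the transition state is early.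

That leaves the energy. Barriers are counted from the reactant at its lowest located minimum; unless something else is named they are given in electronic energy, in the gas phase, at B3LYP-D3(BJ)/def2-TZVP//B3LYP-D3(BJ)/def2-SVP. For the step as drawn the calculation arrives at a reaction energy of -40.2 kcal/mol in electronic energy between the separate, relaxed molecules of the two sides at B3LYP-D3(BJ)/def2-TZVP//B3LYP-D3(BJ)/def2-SVP in the gas phase. Does the medium matter? Going from the gas phase to the SMD (solvation model based on density) continuum model of acetonitrile at B3LYP-D3(BJ)/def2-SVP, in electronic energy, raises the barrier, counted from the reactant at its lowest located minimum, by 1.7 kcal/mol. Going from the gas phase to the SMD (solvation model based on density) continuum model of toluene at B3LYP-D3(BJ)/def2-SVP, in electronic energy, moves the barrier, counted from the reactant at its lowest located minimum, by 0.8 kcal/mol, which counts as about the same. How high is the barrier, then? With the saddle point and the minima on both sides kept as optimised at B3LYP-D3(BJ)/def2-SVP, the barrier in electronic energy above the reactant at its lowest located minimum in the gas phase comes to 6.8 kcal/mol at B3LYP-D3(BJ)/def2-SVP, 5.9 kcal/mol at B3LYP-D3(BJ)/6-31G(d), 7.4 kcal/mol at M06-2X/6-311+G(d,p), 10.0 kcal/mol at PBE0-D3(BJ)/def2-SVP and 4.4 kcal/mol at B3LYP-D3(BJ)/def2-TZVP. The blind forecast of 33.0 kcal/mol for the barrier in electronic energy above the reactant at its lowest located minimum at B3LYP-D3(BJ)/def2-TZVP//B3LYP-D3(BJ)/def2-SVP in the gas phase came out 28.6 kcal/mol too high.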